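What the forecaster could see were the two drawn molecules, the product, the list of bonds that change, and the level and medium of the calculation; what it could not see was any energy, any distance or any bond order. The case is `Cl[C:7]1=[CH:5][CH:9]=[CH:2]C1.C=C[CH:8]=[O:1]>>C=C[C@@H:8]1[C@:7]2(Cl)C[C@@H:2]([CH:9]=[CH:5]2)[O:1]1`, and partner A is `Cl[C:7]1=[CH:5][CH:9]=[CH:2]C1`, which bears C2, C5, C7 and C9, and partner B is `C=C[CH:8]=[O:1]`, which bears O1 and C8. As drawn, partner A is a five-membered ring that bears a chlorine on C7, and its conjugated carbons run from C7 through C5 and C9 to C2. In partner B the aldehyde carbon C8 carries a vinyl group and is doubly bonded to O1. Two bonds form, C7-C8 and C2-O1. In the product `C=C[C@H:8]1[O:1][C@@H:2]2[CH:9]=[CH:5][C@@:7]1(Cl)C2` C7 and C2 have become bridgeheads, the chlorine stays on C7, and the vinyl group stays on C8. The reacting atoms form a ring of six atoms at the transition state, and the approach treated is the exo one.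

On the barrier, the forecaster reasoned that a carbonyl group should be a poor partner for a neutral ring of this kind. It thought that the vinyl group on the aldehyde would help somewhat. The chlorine was expected neither to help nor to hurt much electronically. The forecaster argued that the ring keeps its reacting ends in the arrangement needed, so that the climb should be neither small nor large. On the geometry, the forecaster assumed that the carbonyl carbon would be the site that engages the ring, and it pictured the lone pairs on oxygen as repelling the ring. The carbon-carbon contact was therefore expected to be the tighter one, and the carbon-oxygen contact should stay clearly longer. The forecaster judged that both new bonds would still stand beyond their final lengths, and it concluded that the transition state should lie in the middle of the path.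

The geometry comes before the energies. The optimised saddle point has C7-C8 measuring 2.11 Å at the transition state, and the forecast of 2.12 Å for C7-C8 came out 0.01 Å too long, which counts as a hit. The second contact appears as C2-O1 measuring 1.89 Å; here the forecast of 2.30 Å for C2-O1 came out 0.41 Å too long. For reference, the path ends with C7-C8 measuring 1.58 Å at the product end of the path and C2-O1 measuring 1.46 Å.

How far the bonding has changed is a separate question from distance, and for it charges are IAO charges and bond orders are Wiberg bond orders in the IAO basis, at B3LYP-D3(BJ)/def2-SVP. By that count C7-C8 stands at 47% of its change in bond order at the transition state, and C2-O1 stands at 50% of its change in bond order. Within the ring of partner A the calculation gives a bond order of 1.51 for C5-C9, and in partner B a bond order of 1.33 for C8-O1. Concerning the place of the saddle point along the path, the blind forecast that the transition state would be central holds: this is a central transition state.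

The energies remain; energies are given in electronic energy at ωB97M-V/def2-TZVP//B3LYP-D3(BJ)/def2-SVP in the gas phase, unless something else is named, and a barrier is counted from the separated molecules. The product side is characterised by a reaction energy of -9.9 kcal/mol in electronic energy between the separate, relaxed molecules of the two sides at ωB97M-V/def2-TZVP//B3LYP-D3(BJ)/def2-SVP in the gas phase. The climb to the saddle point comes out as a 22.8 kcal/mol barrier in electronic energy above the separated molecules at ωB97M-V/def2-TZVP//B3LYP-D3(BJ)/def2-SVP in the gas phase. The blind forecast of 23.0 kcal/mol for the barrier in electronic energy above the separated molecules at ωB97M-V/def2-TZVP//B3LYP-D3(BJ)/def2-SVP in the gas phase came out 0.2 kcal/mol too high, which counts as a hit.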